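`C[N:9]1C[CH:3]=[N:4]N[C:7]1=O`

Student: If I quote a barrier for this ring contraction, how far does the number move when the level of theory changes?

Tutor: Begin with the ring of atoms in which the bonds change. At the saddle point the reacting atoms N9, C3, N4 and C7 form a ring of four atoms, and everything that happens in this step happens among them. The starting material is `C[N:9]1C[CH:3]=[N:4]N[C:7]1=O`, a six-membered ring that holds a methyl group on N9 and a carbonyl group at C7. Read the drawn structures side by side with the product `C[N:9]1C[CH:3]1[N:4]1N[C:7]1=O`. N9-C7 breaks, so the six-membered ring opens at the carbonyl carbon. N9-C3 forms, and that closes a three-membered ring of N9, C3 and the methylene carbon between them. C7-N4 forms, and that closes another three-membered ring, made of C7, N4 and the nitrogen that bears hydrogen. C3-N4, drawn double in the starting material, drops to a single bond and becomes the link between the two small rings.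

Now the questions. How high does the molecule have to climb for this exchange of bonds? How does the answer change when only the level is changed? A convention comes before any energy: what follows is electronic energy at B3LYP-D3(BJ)/def2-SVP in the gas phase wherever nothing else is named, with each barrier counted from the minimum at the reactant end of the path. The saddle point and the minima on both sides were optimised there, and every other level is a single point on those structures.

For the climb itself the calculation gives a barrier of 101.4 kcal/mol in electronic energy above the minimum at the reactant end of the path at B3LYP-D3(BJ)/def2-SVP in the gas phase. Where does the path end? The calculation gives a reaction energy of 74.9 kcal/mol in electronic energy between the minima at the two ends of the path at B3LYP-D3(BJ)/def2-SVP in the gas phase.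

Take the same functional with its dispersion term left out. Here going from B3LYP-D3(BJ)/def2-SVP to B3LYP/def2-SVP//B3LYP-D3(BJ)/def2-SVP, in electronic energy in the gas phase, moves the barrier, counted from the minimum at the reactant end of the path, by 0.2 kcal/mol, which counts as about the same.

Next, another functional and another basis set. In this case going from B3LYP-D3(BJ)/def2-SVP to M06-2X/def2-TZVP//B3LYP-D3(BJ)/def2-SVP, in electronic energy in the gas phase, lowers the barrier, counted from the minimum at the reactant end of the path, by 8.9 kcal/mol, and the end of the path comes out as a reaction energy of 66.3 kcal/mol in electronic energy between the minima at the two ends of the path at M06-2X/def2-TZVP//B3LYP-D3(BJ)/def2-SVP in the gas phase.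

Then the third functional, in that same basis set. The calculation finds that going from B3LYP-D3(BJ)/def2-SVP to ωB97M-V/def2-TZVP//B3LYP-D3(BJ)/def2-SVP, in electronic energy in the gas phase, lowers the barrier, counted from the minimum at the reactant end of the path, by 9.0 kcal/mol.

To set the four barriers next to one another: with the saddle point and the minima on both sides kept as optimised at B3LYP-D3(BJ)/def2-SVP, the barrier in electronic energy above the minimum at the reactant end of the path in the gas phase comes to 101.2 kcal/mol at B3LYP/def2-SVP, 92.4 kcal/mol at M06-2X/def2-TZVP, 92.3 kcal/mol at ωB97M-V/def2-TZVP and 101.4 kcal/mol at B3LYP-D3(BJ)/def2-SVP.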